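Let us write the step on the board: `COC(=O)[C:9]#[N+:2][N-:4]C.C[C:6]#[C:5]c1ccco1>>COC(=O)[c:9]1[n:2][n:4](C)[c:5](-c2ccco2)[c:6]1C`. Start on the left. C9 carries the ester group and is bonded to N2, and N2 is bonded in turn to N4, which carries a methyl group. As drawn, N2 holds the formal positive charge and N4 the formal negative charge. In the alkyne, C6 carries a methyl group and C5 carries the furan ring. As drawn, from left to right, this step is a 1,3-dipolar cycloaddition of a nitrile imine to an alkyne. C9-C6 and N4-C5 are the two new bonds, so a ring closes through C9, N2, N4, C5 and C6.

What do we write down when a colleague asks for the barrier of this step? How far does the number move when we change the kind of energy, and how far when we change the level on the same geometries?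

The level here is ωB97M-V/def2-TZVP//B3LYP-D3(BJ)/def2-SVP in the gas phase and the kind of energy electronic energy, save where another is named; a barrier is measured from the separated molecules. For this saddle point, the calculation gives a barrier above the separated molecules, in electronic energy at ωB97M-V/def2-TZVP//B3LYP-D3(BJ)/def2-SVP in the gas phase that comes to 9.2 kcal/mol.

Now the kinds of energy, one at a time. Zero-point energy is the vibrational energy that a molecule keeps even in its lowest vibrational state. With that term included, we have a barrier above the separated molecules, in electronic energy with zero-point energy at ωB97M-V/def2-TZVP//B3LYP-D3(BJ)/def2-SVP in the gas phase that comes to 9.8 kcal/mol. Enthalpy comes next, and there we find a barrier above the separated molecules, in enthalpy at ωB97M-V/def2-TZVP//B3LYP-D3(BJ)/def2-SVP in the gas phase that comes to 9.5 kcal/mol. Free energy brings a barrier above the separated molecules, in free energy (harmonic, 1 atm) at ωB97M-V/def2-TZVP//B3LYP-D3(BJ)/def2-SVP in the gas phase that comes to 23.5 kcal/mol. Changing the treatment of the low modes leaves us with a barrier above the separated molecules, in free energy (low modes after Grimme, 1 atm) at ωB97M-V/def2-TZVP//B3LYP-D3(BJ)/def2-SVP in the gas phase that comes to 24.0 kcal/mol. Now we change the standard state. The harmonic treatment then has a barrier above the separated molecules, in free energy (harmonic, 1 M) at ωB97M-V/def2-TZVP//B3LYP-D3(BJ)/def2-SVP in the gas phase that comes to 21.6 kcal/mol. The low-mode treatment has a barrier above the separated molecules, in free energy (low modes after Grimme, 1 M) at ωB97M-V/def2-TZVP//B3LYP-D3(BJ)/def2-SVP in the gas phase that comes to 22.2 kcal/mol.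

Let us go back to the bare electronic energy, hold the geometries, and change the method. On the geometries optimised at B3LYP-D3(BJ)/def2-SVP, the saddle point's and those of the minima on both sides, the barrier in electronic energy above the separated molecules in the gas phase comes to 4.8 kcal/mol at B3LYP-D3(BJ)/def2-SVP, 7.6 kcal/mol at M06-2X/6-31G(d), 8.1 kcal/mol at ωB97X-D/def2-SVP, 11.3 kcal/mol at ωB97X-D/def2-TZVP and 9.2 kcal/mol at ωB97M-V/def2-TZVP. We can also take the methods one by one against the level of the geometry itself. First, with B3LYP-D3(BJ)/def2-SVP as the reference, M06-2X/6-31G(d)//B3LYP-D3(BJ)/def2-SVP gives a barrier, counted from the separated molecules, that is 2.8 kcal/mol higher, in electronic energy in the gas phase. Then, with B3LYP-D3(BJ)/def2-SVP as the reference, ωB97X-D/def2-SVP//B3LYP-D3(BJ)/def2-SVP gives a barrier, counted from the separated molecules, that is 3.3 kcal/mol higher, in electronic energy in the gas phase. Finally, with B3LYP-D3(BJ)/def2-SVP as the reference, ωB97X-D/def2-TZVP//B3LYP-D3(BJ)/def2-SVP gives a barrier, counted from the separated molecules, that is 6.5 kcal/mol higher, in electronic energy in the gas phase.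

Where does the step lead? The step shows a reaction energy between the minima at the two ends of the path, in electronic energy at B3LYP-D3(BJ)/def2-SVP in the gas phase that comes to -104.6 kcal/mol. The step also has a reaction energy between the minima at the two ends of the path, in electronic energy at ωB97M-V/def2-TZVP//B3LYP-D3(BJ)/def2-SVP in the gas phase that comes to -109.0 kcal/mol.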